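`CO[CH:3]=[C:8]=O.C1C[CH:2]=[CH:4]O1`

Which bonds have to be made, and which broken, among C3, C8, C2 and C4 in `CO[CH:3]=[C:8]=O.C1C[CH:2]=[CH:4]O1>>CO[C@H:3]1[C:8](=O)[C@@H:2]2CCO[C@H:4]12`? The step drawn here, read from left to right, is a [2+2] cycloaddition of a ketene with an alkene to a cyclobutanone. Start on the left, and you see two molecules. The ketene carries a methoxy group and one hydrogen on C3, and C3 is double-bonded to C8, which is double-bonded to its oxygen. The alkene is a five-membered ring of four carbons and one oxygen; its double bond is C2-C4, with C4 bonded to the ring oxygen and C2 bonded to a methylene carbon. What is new on the right? C3-C4 forms, and C8-C2 forms. And what is gone? As drawn, no bond breaks: C3-C8 drops to a single bond, and C2-C4 drops to a single bond. The product is one molecule with two rings. You can count a four-membered ring of C3, C8, C2 and C4, with C8 as its carbonyl carbon, and the five-membered ring shares the C2-C4 edge with it. In the drawing, C3, C2 and C4 each bear one hydrogen and have a defined configuration. The comparison is of electronic energies in the gas phase; one set of geometries, optimised at B3LYP-D3(BJ)/def2-SVP, serves both levels; each reaction energy is taken between the separate, relaxed molecules of the two sides. At M06-2X/def2-TZVP this step's reaction energy is -33.8 kcal/mol; at ωB97M-V/def2-TZVP it is -36.4 kcal/mol; the shift is -2.6 kcal/mol. In this class, with 85 steps counted, the median shift is -2.9 kcal/mol and eight of ten fall between -3.6 kcal/mol and -2.5 kcal/mol; this step, one of those counted, lies inside that span. As to a further step of the class, the estimate of the reaction energy at ωB97M-V/def2-TZVP is the value at M06-2X/def2-TZVP less 2.9 kcal/mol, with a margin of 0.7 kcal/mol (how far the span above reaches from its median); what the margin covers is the shift's spread among the counted steps, not the error of either level. On this step: -33.8 kcal/mol less 2.9 kcal/mol gives -36.7 kcal/mol, against -36.4 kcal/mol at ωB97M-V/def2-TZVP; the difference, 0.3 kcal/mol, is inside the margin.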